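Let's begin with the drawing, and here is the methyl member as a reaction: `C[N:6]=[N+:9]=[N-:4].Fc1cccc([C:2]#[CH:3])c1>>C[n:6]1[n:9][n:4][c:2](-c2cccc(F)c2)[cH:3]1`. What sits on the reacting atoms? N6 of the azide carries the methyl group, C2 of the alkyne carries the fluorophenyl ring, and C3 carries a hydrogen. Two bonds form, N6-C3 and N4-C2, and they close a ring of five atoms. Now swap one group: the vinyl member starts from `C=C[N:6]=[N+:9]=[N-:4]`, with a vinyl group in place of the methyl group. The change sits directly on N6, one end of the new bond N6-C3. The vinyl group puts a carbon-carbon double bond right on that nitrogen, while the methyl group brings single bonds alone. The alkyne and its fluorine stay as they were.

What would you guess from the structures alone? The forecaster reasoned that a methyl group would leave the frontier orbitals of the azide in place. The forecaster reasoned that a vinyl group would extend the pi system of the azide and pull down its empty orbital. That should strengthen the donation from the filled pi orbital of the alkyne. The forecaster concluded that the vinyl member would have the lower barrier, and it guessed a size for that gap.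

Unless the sentence names something else, read every energy as electronic energy at ωB97M-V/def2-TZVP on geometries from B3LYP-D3(BJ)/def2-SVP in the gas phase and every barrier as measured from the separated molecules. On the order of the two barriers, the blind forecast that the vinyl member would have the lower barrier does not hold: the barrier in electronic energy above the separated molecules at ωB97M-V/def2-TZVP//B3LYP-D3(BJ)/def2-SVP in the gas phase for the methyl member, 20.2 kcal/mol, is lower than that for the vinyl member, 21.5 kcal/mol. How far apart do the two members sit? In the calculation, the barrier in electronic energy above the separated molecules at ωB97M-V/def2-TZVP//B3LYP-D3(BJ)/def2-SVP in the gas phase of the vinyl member lies 1.3 kcal/mol above that of the methyl member. That brings us to the gap. The blind forecast of 1.5 kcal/mol for the gap by which the vinyl member would lie below the other, both barriers taken in electronic energy above the separated molecules at ωB97M-V/def2-TZVP//B3LYP-D3(BJ)/def2-SVP in the gas phase, came out 2.8 kcal/mol too large.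

Now look at each transition state in turn. The bond orders are of Wiberg's kind, in the IAO basis, at B3LYP-D3(BJ)/def2-SVP. Take N6-C3, the bond on the atom we changed, and then set N4-C2 beside it. N6-C3 and N4-C2 are about equally far along at the transition state of the methyl member. And the vinyl member? At the transition state of the vinyl member, N6-C3 and N4-C2 are about equally far along. Where on the path do these saddle points stand? The transition state is early in both members. Put the two members next to each other, bond by bond: the two members are about the same in the mean share of their change in bond order that the two forming bonds have made, the share of its change in bond order that N6-C3 has made and the share of its change in bond order that N4-C2 has made, all at the transition state. How evenly do the two new bonds grow? The synchronicity at the transition state of the methyl member, 0.91, is smaller than that at the transition state of the vinyl member, 0.98. And where does the step end, once the ring is closed? The reaction energy in electronic energy between the separate, relaxed molecules of the two sides at ωB97M-V/def2-TZVP//B3LYP-D3(BJ)/def2-SVP in the gas phase for the methyl member, -76.4 kcal/mol, is lower than that for the vinyl member, -73.2 kcal/mol. Finally, put the two barriers side by side once again: the barrier in electronic energy above the separated molecules at B3LYP-D3(BJ)/def2-SVP in the gas phase for the methyl member, 14.8 kcal/mol, and that for the vinyl member, 15.2 kcal/mol, are about the same.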